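What happens to the atoms of this amine oxide in its step, and what margin do I keep on the barrier of a further step like it?

Let us read the groups off the drawing: `C[N+:9](C)([O-:3])[CH2:5]/[CH:8]=[CH:7]/c1ccccc1>>C[N:9](C)[O:3][C@H:7](c1ccccc1)[CH:8]=[CH2:5]`.

The step drawn here, read from left to right, is a [2,3]-Meisenheimer rearrangement of an allylic amine oxide.

On the left, N9 carries two methyl groups, the oxygen O3 and the methylene carbon C5. N9 bears the formal positive charge and O3 the formal negative charge. C5 is bonded to C8, and C8 is joined to C7 by a double bond drawn trans. C7 carries a phenyl group and one hydrogen. The reacting atoms make an open chain that runs from O3 through N9, C5 and C8 to C7. The new bond C7-O3 forms between the two ends of that chain, and C5-N9 breaks. C8-C5 rises to a double bond, and C7-C8 drops to a single bond. On the right, the product has no formal charges, and O3 links N9 to C7. C7 now carries four different groups: O3, the phenyl group, C8 and one hydrogen. The drawing fixes its configuration. C5 is the terminal methylene of a vinyl group.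

The geometries are those optimised in the gas phase, and a solvent model enters by single-point energies on them; each barrier stands above the reactant at its lowest located minimum; one level serves throughout, B3LYP-D3(BJ)/def2-SVP, and the energies are electronic.

For this step a barrier of 10.7 kcal/mol in the gas phase stands beside one of 13.6 kcal/mol in a conductor-like polarizable continuum model of toluene; that makes a shift of +2.9 kcal/mol.

Taking the 91 counted steps of the class together, the same change of medium shifts the barrier by +2.4 kcal/mol in the median, and by +1.1 kcal/mol to +3.1 kcal/mol in eight of ten; this step belongs to those counted and lies within that span.

If a further step of this class is in question, the barrier in the conductor-like model of toluene is estimated as the one in the gas phase plus 2.4 kcal/mol; that estimate has a margin of 1.3 kcal/mol (so far does the span reach from its median); the margin tells how well the one medium's barrier can stand in for the other's, nothing on the continuum model's accuracy; with 1.3 kcal/mol of margin on 2.4 kcal/mol, eight cases of ten share the sign of the shift, while its size runs from +1.1 kcal/mol to +3.1 kcal/mol: which way is settled, how far is not.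

Worked through for this step, 10.7 kcal/mol plus 2.4 kcal/mol equals 13.1 kcal/mol; computed in the conductor-like model of toluene, the barrier is 13.6 kcal/mol, and that leaves 0.5 kcal/mol, inside the margin; had nothing been added, 2.9 kcal/mol would lie between the two. With the geometries unchanged, a better level, ωB97M-V/def2-TZVP, gives this step a gas-phase barrier of 22.5 kcal/mol.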